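The 4-fluorophenyl member: `Fc1ccc([N:4]=[N+:2]=[N-:5])cc1.N#CC[CH:7]=[CH2:3]>>N#CC[C@H:7]1[N:4](c2ccc(F)cc2)[N:2]=[N:5][CH2:3]1`. The methyl member: `C[N:4]=[N+:2]=[N-:5].N#CC[CH:7]=[CH2:3]>>C[N:4]1[N:2]=[N:5][CH2:3][C@@H:7]1CC#N`. The two reactions shown share their class: either one, taken from left to right as drawn, is a 1,3-dipolar cycloaddition of an azide to an alkene.

Same in both reactions: the alkene partner, with C3 as its bare methylene end and C7 carrying a methylene link to the cyano group, and the azide's chain of three nitrogens, N4, N2 and N5, with N2 in the middle. Note the two sides. On the left of each member stand two separate molecules, an azide and this alkene, and the azide is drawn with a formal plus charge on N2 and a formal minus charge on N5. On the right stands one molecule with no formal charges, built on a five-membered ring of N4, N2, N5, C3 and C7.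

Two bonds are new on the right, in both members: N4-C7 forms and N5-C3 forms. No bond is gone outright. C7-C3, the alkene's double bond on the left, drops to a single bond, and N4-N2, also double on the left, drops to a single bond.

The one changed group is the substituent on N4: a 4-fluorophenyl group in the 4-fluorophenyl member, a methyl group in the methyl member. On both sides it sits directly on N4, an atom whose bonds change. On the right N4 is a ring nitrogen, and the group stands next to C7 and N2. In the 4-fluorophenyl group the fluorine is further off, on the ring carbon opposite the one bonded to N4.

The four reaction energies are electronic energies, computed for the gas phase; the structures of reactants and products were optimised once, at B3LYP-D3(BJ)/def2-SVP, and both levels use them; two reaction energies within 1.0 kcal/mol of each other are too close to call; otherwise the more negative one is named as the lower; for both members the reaction energy is taken between the separate, relaxed molecules of the two sides, right-hand side less left-hand side.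

At M06-2X/def2-TZVP, -27.4 kcal/mol is computed as the reaction energy of the 4-fluorophenyl member, -28.5 kcal/mol as that of the methyl member, so that the methyl member lies 1.1 kcal/mol lower.

For the reaction energy at ωB97M-V/def2-TZVP the calculation returns -30.4 kcal/mol for the 4-fluorophenyl member and -31.4 kcal/mol for the methyl member: a difference of 1.0 kcal/mol, too close to call.

Subtracting the 4-fluorophenyl member's reaction energy from the methyl member's gives the energy of a formal exchange: the methyl member's reaction forwards, the 4-fluorophenyl member's backwards.

On going from M06-2X/def2-TZVP to ωB97M-V/def2-TZVP the reaction energy of the 4-fluorophenyl member shifts by -3.0 kcal/mol, the one of the methyl member by -2.9 kcal/mol; the difference was -1.1 kcal/mol and becomes -1.0 kcal/mol: a change of 0.1 kcal/mol.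

The count for this class covers 837 pairs built from 758 reactions: one reaction energy shifts by 3.3 kcal/mol and a pair's difference by 0.2 kcal/mol (median sizes); in eight pairs out of ten the difference changes by 0.4 kcal/mol at most; a lower member can be named at M06-2X/def2-TZVP in 538 pairs: at ωB97M-V/def2-TZVP the same member is lower in 514, the other in none, and the call is too close in 24; the pairs counted for the class include this pair.

On a further pair from this class, the difference at M06-2X/def2-TZVP is kept as the estimate at ωB97M-V/def2-TZVP, with 0.4 kcal/mol either way covering eight cases out of ten; the ranking is kept in 514 of 538 ranked pairs; single reaction energies are shifted at least twice as much, 3.3 kcal/mol against 0.2 kcal/mol in the median; the counts compare one setting with the other and give no verdict on either level.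

The rule, applied to this pair, misses by 0.1 kcal/mol, within the 0.4 kcal/mol allowed; the methyl member lies lower at M06-2X/def2-TZVP, while at ωB97M-V/def2-TZVP no lower member can be named.

How often such an estimate holds was counted on some computed cases of the class; for further cases it may hold less often.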